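The bonds that have to be made and broken stand in the reaction as drawn: `Brc1ccc([C@@H:3]2[CH2:6][C@H:5]3[CH:8]=[CH:7][C@@H:10]2[CH:1]=[CH:11]3)cc1>>Brc1ccc([CH:3]=[CH2:6])cc1.[cH:5]1[cH:8][cH:7][cH:10][cH:1][cH:11]1`. As drawn, from left to right, this step is a retro-Diels-Alder loss of an alkene from a bicyclooctadiene to an arene. C5-C6 and C10-C3 are the two bonds that break, and the drawing holds no bond that forms between atoms unbonded in the reactant. The reactant is a single molecule in which C5 and C10 are bridgeheads, each with one hydrogen. Three bridges of two carbons join them: C8 and C7, double-bonded to each other; C11 and C1, also double-bonded to each other; and C6 and C3, joined by a single bond, with C6 on C5 and C3 on C10. C6 is a methylene carbon with two hydrogens. C3 has one hydrogen and a para-bromophenyl group. The products are two separate molecules. One is benzene: the two unsaturated bridges and the bridgeheads form a six-membered ring in the reactant, and the same atoms in the same sequence, C5, C8, C7, C10, C1 and C11, make up the benzene ring. The other is a styrene with bromine para to the vinyl group, whose vinyl carbons are C3, attached to the aryl ring, and C6, the terminal methylene. C3-C6 rises to a double bond. C5-C8, C5-C11, C7-C10 and C10-C1, single bonds in the reactant, gain double-bond character as ring bonds of benzene. C8-C7 and C1-C11, double bonds in the reactant, are ring bonds of benzene on the product side, alike in the drawing with the other four. One set of geometries, optimised at B3LYP-D3(BJ)/def2-SVP, serves both levels; reaction energies are differences between the separate, relaxed molecules of the two sides; the energies are electronic, in the gas phase. From B3LYP/def2-SVP to B3LYP-D3(BJ)/def2-SVP this step's reaction energy goes from -18.8 kcal/mol to -8.7 kcal/mol, a shift of +10.1 kcal/mol. Over 149 counted steps of this class, the median shift is +8.0 kcal/mol, with eight of ten between +7.2 kcal/mol and +9.4 kcal/mol; this step, one of those counted, lies over that span. On a further step of the class, the estimate of the reaction energy at B3LYP-D3(BJ)/def2-SVP is the value at B3LYP/def2-SVP plus 8.0 kcal/mol, with a margin of 1.4 kcal/mol, as far as that span reaches from the median; the margin tells how well the one level can stand in for the other in this class, not how accurate either is. For this step the rule yields -18.8 kcal/mol plus 8.0 kcal/mol, that is -10.8 kcal/mol; the value computed at B3LYP-D3(BJ)/def2-SVP is -8.7 kcal/mol; the difference, 2.1 kcal/mol, is outside the margin.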